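What happens when this azide meets this alkyne, and how high is the barrier?

The bonds change in a ring of five reacting atoms at the transition state, and the labels in the reaction show which five: `N#CC[N:8]=[N+:6]=[N-:9].C[C:3]#[C:5]CO>>C[c:3]1[n:8](CC#N)[n:6][n:9][c:5]1CO`. Three of them come from the azide and two from the alkyne.

Take the azide on the left. Its nitrogen chain runs N8, N6, N9. N8 carries the methylene carbon of the cyanomethyl group, N6 in the middle bears the formal positive charge, and N9 at the end bears the formal negative charge. N8-N6 and N6-N9 are both drawn as double bonds.

Now the alkyne. C3 and C5 are joined by a triple bond; C3 carries a methyl group and C5 carries the hydroxymethyl group.

The two ends of the nitrogen chain, N8 and N9, each meet one alkyne carbon. N8 pairs with C3 and N9 pairs with C5, and that pairing closes the chain into a ring. N8-C3 forms and N9-C5 forms, both in the same step. The product as drawn is a triazole, a ring of five atoms with three nitrogens in a row and two carbons: read around it as C3, N8, N6, N9, C5, and back to C3. In that drawing N8-N6 drops to a single bond and C3-C5 drops to a double bond. The formal charges on N6 and N9 are gone, and the product is drawn neutral.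

The substituents stay where they were. The methyl group remains on C3, beside N8 with its cyanomethyl group, and the hydroxymethyl group remains on C5, beside N9. The cyano group and the hydroxyl group are drawn alike on both sides of the arrow.

With the bonds in view, the height of the barrier comes next.

Each number in a solvent rests on single points at the gas-phase geometries, in electronic energy at B3LYP-D3(BJ)/def2-SVP, and is set against the gas phase; the barrier is counted from the complex of the two partners; up to 0.5 kcal/mol counts as about the same.

For this step the calculation gives a barrier of 18.9 kcal/mol in the gas phase.

In the conductor-like model acetonitrile raises the barrier by 1.6 kcal/mol and toluene raises it by 0.9 kcal/mol.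

In SMD acetonitrile raises the barrier by 1.5 kcal/mol and toluene raises it by 0.6 kcal/mol.

The conductor-like model and SMD lie within 0.5 kcal/mol of each other in the barrier, for each solvent.

Charges are IAO charges.

The labelled atoms are the three azide nitrogens N8, N6 and N9 and the two alkyne carbons C3 and C5; at them N8-C3 and N9-C5 are the two new bonds, and N8-N6, N6-N9 and C3-C5 are the three bonds whose order changes.

At the transition state the labelled atoms bear 0.24 e less charge, signs aside, than at the reactant end of the path.

Take 100 steps computed alike whose labelled atoms bear over 0.10 e less charge, signs aside, at the transition state: acetonitrile in the conductor-like model lowers the barrier in 31 of them, leaves it about the same in 38 and raises it in 31; this step is among the 31 with the higher barrier; in SMD acetonitrile raises this step's barrier.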